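A: How high is the barrier in this amide?

B: Look at the drawing first: `[C:2]([N:7]1[C@@H:4]([CH2:1]C)[C@H](N(c2nc3c(cc(c(OC)c3)OC)c(N)n2)C[CH2:5]1)CC)([c:6]1ccco1)=[O:3]`.

A: I see a piperazine ring, and on one of its nitrogens a quinazoline that carries an amino group and two methoxy groups.

B: Leave that end aside. The other ring nitrogen is N7, and it holds the carbonyl carbon C2. C2 carries the oxygen O3 and, through C6, the furan ring.

A: And the ring atoms bonded to N7?

B: C5 is a ring methylene. C4 is a ring carbon that bears an ethyl group through C1, and its neighbour in the ring, bonded to the quinazoline nitrogen, bears a second ethyl group.

A: What moves here?

B: The step is a rotation around the carbon-nitrogen bond in a tertiary amide. The amide unit sits between the furan ring and the piperazine ring, with C2-N7 as the axis, and C4 and C5 flank that axis at N7.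

A: Where do the numbers come from?

B: Both geometries and energies were taken from OrbMol v2, a neural network potential.

A: The drawing leaves the sides open. Which ring carbon faces O3?

B: At the start C5 stands on the side of O3, and at the end C4 does.

A: How does the turn run, torsion by torsion?

B: The torsion O3-C2-N7-C5 passes from about 5° at the start to 72° at the saddle point and to about 155° at the end. The torsion angle O3-C2-N7-C4 reads -66° in the transition structure, against about -160° at the start and about 0° at the end. At the saddle point both groups on N7 lean toward O3, one on each face of the carbonyl plane.

A: What happens to the axis bond and to the nitrogen?

B: C2-N7 goes from 1.36 Å through 1.42 Å in the transition structure to 1.36 Å. The sum of the three bond angles at N7 moves from 359° through about 345° at the saddle point to 355°.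

A: And the carbonyl with its furan ring?

B: C2-C6 runs from 1.49 Å through 1.47 Å at the saddle to 1.49 Å. C2-O3 stands at 1.21 Å at the transition state, against 1.22 Å at the start and 1.22 Å at the end.

A: Does anything else turn along with the axis?

B: C1-C4 turns as well on the way. C2-C6 turns as well on the way.

A: What was that method trained on?

B: OrbMol v2 imitates ωB97M-V with def2-TZVPD.

A: Now the energies: how high is it?

B: The zero is the starting minimum, with gas-phase electronic energy. The path passes a saddle point 18.2 kcal/mol above the start. A single initial conformer stands behind the barrier. The end lies 6.1 kcal/mol above the start. That leaves 12.1 kcal/mol for the reverse step.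

A: Was a second way over the top looked for?

B: Just one of the two paths over the top was calculated.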